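Let us begin at the reactant end of the path, before any bond has started to change. What do you have in front of you? Two partners, and the labels mark the atoms to watch: `C/[CH:6]=[S+:8]/[O-:3].O=C(c1ccco1)[CH:9]=[CH2:1]>>C[C@@H:6]1[S:8][O:3][CH2:1][C@H:9]1C(=O)c1ccco1`. As drawn, from left to right, this step is a 1,3-dipolar cycloaddition of a sulfine (a thiocarbonyl oxide) to an alkene.

Take the sulfine. C6 carries a methyl group and one hydrogen, and a double bond joins it to S8. S8 in turn holds O3, and the formal charges sit on this pair: plus on S8, minus on O3. Now the alkene. C1 is a bare methylene end with two hydrogens. C9 carries one hydrogen and a ketone group. The carbonyl carbon of that ketone is joined on its other side to a furan ring, at the ring carbon next to the furan oxygen. So the acyl group sits on C9, and C1 bears only hydrogens.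

Which atoms meet? Read the product through its labels. C6 is now bonded to C9, so C6-C9 is a new bond. O3 is now bonded to C1, so O3-C1 is a new bond. Those are the two bonds that form. C6-S8 drops to a single bond, and C9-C1 drops to a single bond. The formal charges on S8 and O3 are gone from the product as drawn.

What do you get? A closed ring that runs from C6 through S8, O3, C1 and C9 back to C6. Where do the groups end up? The methyl group stays on C6, whose ring neighbours are S8 and C9. The furan ketone stays on C9, whose ring neighbours are C6 and C1. Each of these two carbons keeps one hydrogen and is a stereocentre as drawn. C1 is now a methylene group bonded to O3, and S8 carries no group beyond its two ring neighbours, C6 and O3. The carbonyl carbon stands next to C9, and neither it nor the furan ring is among the reacting atoms. At the saddle point the reacting atoms form a ring of five atoms, and the shape is exo, with the ketone's carbonyl group s-trans to the reacting C9-C1 double bond.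

Energies are electronic, at B3LYP-D3(BJ)/def2-SVP in the gas phase, counted from the complex of the two partners; how far a bond has come means the share made of its change in Wiberg bond order between the path's two ends. 13.6 kcal/mol up to the saddle point, -32.2 kcal/mol from end to end of the path. The saddle point has C6-C9 at 2.36 Å (bond order 0.30) and O3-C1 at 1.97 Å (bond order 0.43). 37%: so far, on the mean, the two forming bonds have come at the saddle point; over 299 steps of the class, computed alike, the median is 37%, and the middle eight tenths run from 33% to 39%: this step lies inside that span. Halved at the median of their reaction energies, -30.6 kcal/mol, these steps show a median of 36% at the saddle points of the more downhill half and of 38% in the other half: in this class the bonds have come less far at the saddle points of the more downhill steps; this step is of the more downhill half. Its class beside two others computed alike, in the order of their median reaction energies; each gives that median and the median of how far the bonds have come at the saddle points: an allylboration of an aldehyde, 67 steps: -36.4 kcal/mol, 38%; this step's class, 299 steps: -30.6 kcal/mol, 37%; a 1,5-electrocyclisation of a vinyldiazo compound to a 3H-pyrazole, 58 steps: -2.4 kcal/mol, 41%. A next step of this step's class has 4 points to allow for around the class's median: eight of ten or more of its steps keep within that; less far the more downhill that next step is. A basis as small as def2-SVP describes oxidised sulfur poorly. With the geometries unchanged, a better level, ωB97M-V/def2-TZVP, gives this step a barrier of 21.9 kcal/mol and a reaction energy of -28.0 kcal/mol. At ωB97M-V/def2-TZVP the median reaction energy for this step's class would be about -27 kcal/mol in place of -30.6 kcal/mol. At ωB97M-V/def2-TZVP the median reaction energy for the 1,5-electrocyclisation of a vinyldiazo compound to a 3H-pyrazole would be about -9 kcal/mol in place of -2.4 kcal/mol.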